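Look at what sits on the reacting carbons in `c1ccc(C[C@H]2C[C@H:4]3[N:5]=[N:6][C@@H:2]2[CH:8]=[N:3]3)cc1>>c1ccc(C[C@H]2C[CH:4]=[N:3][CH:8]=[CH:2]2)cc1.[N:6]#[N:5]`: C2 and C4 each carry one hydrogen and stand at the two bridgeheads of the reactant. The step drawn here, read from left to right, is a retro-Diels-Alder loss of dinitrogen from the bicyclic adduct of an azine and an alkene. Three bridges of two atoms each join C2 to C4. One is N6 and N5, joined by a double bond, with N6 on C2 and N5 on C4. One is C8 and N3, also joined by a double bond, with C8 on C2 and N3 on C4. The third is a pair of saturated carbons: the one on C2 carries a benzyl group, and the one on C4 is a ring methylene. C8 carries one hydrogen, and N3 carries none. The left side is this one molecule; the right side has two. One of them is dinitrogen, made of N5 and N6. The other is a single ring of six atoms, one of them nitrogen, with the benzyl group on its one substituted carbon. C2-N6 breaks and N5-C4 breaks, the two bonds that tie the nitrogen pair to the carbon frame. No two atoms that stand apart in the reactant are bonded on the product side. C4-N3 rises to a double bond, N3-C8 drops to a single bond, and C2-C8 rises to a double bond. N6-N5 is drawn double in the reactant and triple in dinitrogen. Both levels are run on one set of geometries, from B3LYP-D3(BJ)/def2-SVP; the comparison is of electronic energies in the gas phase; each reaction energy is taken between the separate, relaxed molecules of the two sides. For this step the calculation gives a reaction energy of -32.4 kcal/mol at B3LYP/def2-SVP and of -29.8 kcal/mol at B3LYP-D3(BJ)/def2-SVP; the shift is +2.6 kcal/mol. Among the 538 steps counted for this class, the shift has a median of +5.4 kcal/mol, eight of ten from +4.8 kcal/mol to +5.9 kcal/mol; this step, one of those counted, lies under that span. On a further step of the class, the estimate of the reaction energy at B3LYP-D3(BJ)/def2-SVP is the value at B3LYP/def2-SVP plus 5.4 kcal/mol, with a margin of 0.6 kcal/mol (how far that span reaches from its median); that margin is on the change of level alone. This step by the rule: -32.4 kcal/mol plus 5.4 kcal/mol comes to -27.0 kcal/mol; at B3LYP-D3(BJ)/def2-SVP the calculation gives -29.8 kcal/mol, a gap of 2.8 kcal/mol, outside the margin.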